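Two groups stand out in the drawing `C[Si](C)(C)[C:6](=[CH:3]/[CH3:7])/[CH:9]=[CH:2]/F>>C[Si](C)(C)/[C:6]([CH:3]=[CH2:7])=[CH:9]/[CH2:2]F`. Fluorine sits on C2, at one end of the five-carbon chain C7, C3, C6, C9, C2, and the trimethylsilyl group sits on C6, the middle carbon of that chain. At the other end, C7 is a methyl carbon, and H7 is one of its hydrogens.

Which bonds have to change? H7-C7 breaks and H7-C2 forms. C7-C3 rises to a double bond, and so does C6-C9. C3-C6 drops to a single bond, and so does C9-C2.

The step drawn here, read from left to right, is a [1,5]-sigmatropic hydrogen shift.

The saddle point of this step and the minima on both sides were optimised at B3LYP-D3(BJ)/def2-SVP. Every other level named below is a single point on those geometries. Two questions are open: how high is the barrier, and how far does its number differ from one level to another?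

Here the level is B3LYP-D3(BJ)/def2-SVP in the gas phase, energies are told in electronic energy and a barrier is measured from the reactant at its lowest located minimum, save where something else is named. For the level of the geometries, the calculation arrives at a barrier of 33.8 kcal/mol above the reactant at its lowest located minimum, in electronic energy at B3LYP-D3(BJ)/def2-SVP in the gas phase. The two ends of the step are separated by a reaction energy of 4.1 kcal/mol between the reactant and the product, each at its lowest located minimum, in electronic energy at B3LYP-D3(BJ)/def2-SVP in the gas phase.

What does M06-2X/6-31G(d) give on these structures? On the same geometries the calculation yields a barrier of 38.2 kcal/mol above the reactant at its lowest located minimum, in electronic energy at M06-2X/6-31G(d)//B3LYP-D3(BJ)/def2-SVP in the gas phase. For the two ends it yields a reaction energy of 4.3 kcal/mol between the reactant and the product, each at its lowest located minimum, in electronic energy at M06-2X/6-31G(d)//B3LYP-D3(BJ)/def2-SVP in the gas phase. With B3LYP-D3(BJ)/def2-SVP as the reference, M06-2X/6-31G(d)//B3LYP-D3(BJ)/def2-SVP gives a barrier, counted from the reactant at its lowest located minimum, that is 4.4 kcal/mol higher, in electronic energy in the gas phase.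

Now PBE0-D3(BJ)/def2-TZVP: what stands there for the same step? On the same geometries it comes to a barrier of 32.7 kcal/mol above the reactant at its lowest located minimum, in electronic energy at PBE0-D3(BJ)/def2-TZVP//B3LYP-D3(BJ)/def2-SVP in the gas phase. The two ends stand apart by a reaction energy of 3.3 kcal/mol between the reactant and the product, each at its lowest located minimum, in electronic energy at PBE0-D3(BJ)/def2-TZVP//B3LYP-D3(BJ)/def2-SVP in the gas phase. With B3LYP-D3(BJ)/def2-SVP as the reference, PBE0-D3(BJ)/def2-TZVP//B3LYP-D3(BJ)/def2-SVP gives a barrier, counted from the reactant at its lowest located minimum, that is 1.1 kcal/mol lower, in electronic energy in the gas phase.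

One level remains: what does ωB97M-V/def2-TZVP give on the same geometries? The calculation here has a barrier of 37.4 kcal/mol above the reactant at its lowest located minimum, in electronic energy at ωB97M-V/def2-TZVP//B3LYP-D3(BJ)/def2-SVP in the gas phase. Between the two ends lies a reaction energy of 2.6 kcal/mol between the reactant and the product, each at its lowest located minimum, in electronic energy at ωB97M-V/def2-TZVP//B3LYP-D3(BJ)/def2-SVP in the gas phase. With B3LYP-D3(BJ)/def2-SVP as the reference, ωB97M-V/def2-TZVP//B3LYP-D3(BJ)/def2-SVP gives a barrier, counted from the reactant at its lowest located minimum, that is 3.6 kcal/mol higher, in electronic energy in the gas phase.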